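Which bonds does the step `O=C(C(F)(F)F)[C:4]#[N+:2][S-:5].CO[C@H](C)[CH:6]=[O:9]>>CO[C@H](C)[C@H:6]1[C:4](C(=O)C(F)(F)F)=[N:2][S:5][O:9]1` make and break, and what barrier does the calculation give for it?

The step drawn here, read from left to right, is a 1,3-dipolar cycloaddition of a nitrile sulfide to a carbonyl group. This way round is one of two ways in which these two partners could add; calculation alone does not settle which way such partners take in an experiment.

The bonds to be made are C4-C6, which joins the nitrile carbon of the first molecule to the aldehyde carbon of the second, and S5-O9, which joins the terminal sulfur to the aldehyde oxygen. C6-O9, the double bond of the aldehyde, drops to a single bond. C4-N2 is drawn triple in the first molecule and double in the product. In the first molecule the chain runs C4, N2, S5, with a formal plus charge on N2 and a formal minus charge on S5; the product carries neither charge. C4 also bears a ketone group whose carbonyl carbon holds a trifluoromethyl group. In the aldehyde, C6 bears one hydrogen and is bonded to a stereogenic carbon that carries a methoxy group, a methyl group and a hydrogen. In the product, C6 has four single bonds, to that carbon, to its hydrogen, to O9 and to C4, and it is drawn as a stereocentre of defined configuration. The product contains a five-membered ring in the order C6, C4, N2, S5, O9, with the ketone group outside it on C4 and the methoxy-bearing side chain outside it on C6.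

A barrier is counted from the separated molecules; all barriers rest on electronic energies from B3LYP-D3(BJ)/def2-SVP; the geometries are those optimised in the gas phase, and a solvent model enters by single-point energies on them. From the gas phase to a conductor-like polarizable continuum model of toluene this step's barrier goes from 5.7 kcal/mol to 6.9 kcal/mol; that makes a shift of +1.2 kcal/mol. Looking at all 52 counted steps of this class, this change of medium moves the barrier by +1.9 kcal/mol in the median; +1.2 kcal/mol to +2.7 kcal/mol covers eight of ten steps; this step does not belong to those counted and lies at the lower edge of that span; such counts kept out most steps for which a remark of their own is given, as one is above. With a further step of the class in view, add 1.9 kcal/mol to the value in the gas phase, and the result estimates that step's barrier in the conductor-like model of toluene; the margin on that is 0.8 kcal/mol (so far does the span reach from its median); the margin takes up the spread of the shift: how near a continuum model comes to a real solvent is another matter. This step's barrier by the rule is 5.7 kcal/mol plus 1.9 kcal/mol, which is 7.6 kcal/mol; computed in the conductor-like model of toluene, the barrier is 6.9 kcal/mol; the gap, 0.7 kcal/mol, lies inside the margin; had nothing been added, 1.2 kcal/mol would lie between the two.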